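How high is the barrier when a methyl hydrogen travels to the opposite end of this triene, and what does the saddle point look like?

Let us begin with what the forecaster could see, and what it could not. It saw the structures, the bonds that change, the level and the medium. It saw no number from the calculation. You are in the same position at this stage, so let us read the structures together.

The step as drawn is `CC(=O)[C:10](=[CH:7]/[CH:3]=[CH2:4])/[CH:11]=[CH:8]\[CH3:1]>>CC(=O)[C:10](/[CH:7]=[CH:3]\[CH3:4])=[CH:11]/[CH:8]=[CH2:1]`.

Walk along the carbon chain of the reactant from C1 to C4. C1 is a methyl carbon, and H1 is one of its hydrogens. C1 is joined to C8, C8 to C11, C11 to C10, C10 to C7, C7 to C3 and C3 to C4, which is a methylene end. That makes a chain of seven carbons, and the acetyl group sits on C10. The drawing has C8-C11, C10-C7 and C3-C4 as double bonds. On the right-hand side the former H1 sits on C4, and C1 has become the methylene end. H1-C1 breaks and H1-C4 forms. C1-C8, C11-C10 and C7-C3 rise to double bonds, while C8-C11, C10-C7 and C3-C4 drop to single bonds.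

The step drawn here, read from left to right, is a [1,7]-sigmatropic hydrogen shift.

Now follow the forecaster's thinking. The forecaster reasoned that the two sides were the same kind of molecule, with the acetyl group on C10 in both. It reasoned that this would fix the transition state at the centre of the path, with the two partial bonds to H1 equal in length. It expected each of those partial bonds to stretch to a length typical of a hydrogen shared between two carbon ends. The forecaster pictured the flexible triene twisting into a helix that would bring the two ends of the chain near each other. The forecaster judged that the acetyl group would have only a slight effect on the barrier because it would sit at the centre of the chain. The forecaster guessed a figure for the barrier from that picture.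

Now we turn to the calculation, beginning with the two bonds to H1 at the ends of the path, where it has an H1-C1 distance of 1.11 Å at the reactant end of the path and an H1-C4 distance of 1.11 Å at the product end of the path.

The optimised saddle point has an H1-C4 distance of 1.37 Å at the transition state. The forecast of 1.42 Å for H1-C4 came out 0.05 Å too long, which counts as a hit.

The other partial bond comes with an H1-C1 distance of 1.37 Å. The forecast of 1.42 Å for H1-C1 came out 0.05 Å too long, which counts as a hit.

Bond orders are the second measure to consult. By bond order is meant the Wiberg bond order in the IAO basis, by charge the IAO charge, at B3LYP-D3(BJ)/def2-SVP. The saddle point carries a bond order of 0.46 for H1-C4 at the transition state and a bond order of 0.45 for H1-C1. In terms of progress, H1-C4 has covered 48% of the way to its product bond order, and H1-C1 has covered 52% of the way to its product bond order. On average the two forming and breaking bonds stand at 50% of their change in bond order, with a synchronicity of 0.97 at the transition state. The blind forecast that the transition state would be central holds: the saddle point is central. At the transition state, H1-C1 and H1-C4 are about equally far along. Along the path the bonds change in one stage.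

What about the carbon chain between the two ends? The pair of bonds at the ends of the chain has a bond order of 1.36 for C1-C8 at the transition state and a bond order of 1.36 for C3-C4. The next pair inward has a bond order of 1.47 for C8-C11 and a bond order of 1.47 for C7-C3. The pair on C10 has a bond order of 1.35 for C11-C10 and a bond order of 1.36 for C10-C7.

For the charges, the calculation has C1 with a charge of -0.39 e at the reactant end of the path and C1 with a charge of -0.32 e at the transition state. The opposite end of the chain has C4 with a charge of -0.26 e at the reactant end of the path and C4 with a charge of -0.32 e at the transition state. The migrating atom comes as H1 with a charge of 0.14 e at the reactant end of the path and H1 with a charge of 0.16 e at the transition state.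

That leaves the energy, which answers the first part of your question. The level is B3LYP-D3(BJ)/def2-TZVP//B3LYP-D3(BJ)/def2-SVP in the gas phase and the energies are given in electronic energy, unless something else is named; a barrier is counted from the reactant at its lowest located minimum. The two sides of the step give a reaction energy in electronic energy between the separate, relaxed molecules of the two sides at B3LYP-D3(BJ)/def2-TZVP//B3LYP-D3(BJ)/def2-SVP in the gas phase that comes to 0.0 kcal/mol.

Two continuum media give a view of the surroundings. Going from the gas phase to the SMD (solvation model based on density) continuum model of toluene at B3LYP-D3(BJ)/def2-SVP, in electronic energy, moves the barrier, counted from the reactant at its lowest located minimum, by 0.3 kcal/mol, which counts as about the same. Going from the gas phase to the SMD (solvation model based on density) continuum model of acetonitrile at B3LYP-D3(BJ)/def2-SVP, in electronic energy, moves the barrier, counted from the reactant at its lowest located minimum, by 0.5 kcal/mol, which counts as about the same.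

Now for the height of the climb itself. With the saddle point and the minima on both sides kept as optimised at B3LYP-D3(BJ)/def2-SVP, the barrier in electronic energy above the reactant at its lowest located minimum in the gas phase comes to 20.8 kcal/mol at B3LYP-D3(BJ)/def2-SVP, 22.2 kcal/mol at B3LYP-D3(BJ)/6-31G(d), 25.8 kcal/mol at M06-2X/6-311+G(d,p), 20.7 kcal/mol at PBE0-D3(BJ)/def2-TZVP and 22.8 kcal/mol at B3LYP-D3(BJ)/def2-TZVP. The blind forecast of 23.0 kcal/mol for the barrier in electronic energy above the reactant at its lowest located minimum at B3LYP-D3(BJ)/def2-TZVP//B3LYP-D3(BJ)/def2-SVP in the gas phase came out 0.2 kcal/mol too high, which counts as a hit.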